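`c1(ccc(Cn2c(=O)c3[cH:10][c:7](-[c:11]4[cH:12]c5c(oc(-c6ccc(F)cc6)c5C(=O)NC)[cH:9][c:5]4[N:2]([CH3:6])S(=O)(=O)C)[c:3]([F:8])cc3nn2)cc1)F`

We begin at the bond C11-C7, which joins a carbon of the benzofuran to a carbon of the benzotriazinone in this molecule: `c1(ccc(Cn2c(=O)c3[cH:10][c:7](-[c:11]4[cH:12]c5c(oc(-c6ccc(F)cc6)c5C(=O)NC)[cH:9][c:5]4[N:2]([CH3:6])S(=O)(=O)C)[c:3]([F:8])cc3nn2)cc1)F`. What happens here is a turn about the bond linking two aromatic rings, by way of the flat form. The benzofuran also carries a methyl amide and a fluorophenyl group, and the benzotriazinone carries a fluorobenzyl group on a ring nitrogen. The neural network potential OrbMol v2 provided both geometries and energies. On the board we add the sulfonamide nitrogen N2, which holds methyl C6 and a methylsulfonyl group. Next to the axis, C5 bears a nitrogen substituent, C12 bears a hydrogen, C3 bears a fluorine and C10 bears a hydrogen. Going through the plane brings C5 past C10 and C12 past C3.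

The forecaster, working from the drawing alone, reasoned that the rings could not share one plane at the minimum, as N2 and F8 both needed room, yet they did not need a full right angle, given the small fluorine and some surviving conjugation. It expected the sulfonamide to stand roughly perpendicular to its ring, with methyl C6 and the sulfonyl group on either side. It judged this flat form the easier one, as nothing bulky collided head-on, and it took the nitrogen contact with H10 as the costly one. Both hydrogens looked buttressed, H10 by the peri ring carbonyl and H12 by the amide on the furan ring, and this raised the cost, as neither could bend away freely. Relief, it thought, came from in-plane splaying of the central bond and from the perpendicular sulfonamide, which gave the nitrogen a thin profile toward H10. With the fluorine contact cheap, the nitrogen contact dearer, ring bending on top and little conjugation lost at the minimum as compensation, it settled on a moderate barrier.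

Now we turn to the calculation and take the geometry first. The angle between the two ring planes is about 55° before the turn, 7° in the transition state and about 70° after the turn. On the twist at the start the forecaster gave 60°, which is about 5° too wide. The torsion C5-C11-C7-C3 measures -172° at the transition state. We then go along each edge of the axis in turn. Where C5 passes C10, N2···H10 closes to 2.10 Å in the transition state. On the edge where C12 faces C3, the closest contact at the saddle point is H12···F8 at 1.92 Å. The angle C11-C7-C3 reads 124° in the transition state, against 121° before the turn and 120° after the turn. C11-C7 is 1.51 Å at the saddle, against 1.48 Å before the turn and 1.49 Å after the turn. A turn about C5-N2 comes with the motion. The potential was built to copy ωB97M-V/def2-TZVPD. With the geometry on the board, we write the energies beside it. Counting starts at the first minimum, in gas-phase electronic energy, if nothing else is said. The path climbs to a saddle point 11.6 kcal/mol above the start in electronic energy. The barrier belongs to one initial conformer. The guess for the barrier in electronic energy, 13.0 kcal/mol, ended up 1.4 kcal/mol too high. Beside that figure we note a return barrier of 10.0 kcal/mol in electronic energy and a barrier of 12.6 kcal/mol in free energy at 298 K, low modes after Grimme. The end lies 1.6 kcal/mol above the start in electronic energy. In free energy at 298 K, the end minus the start is 1.2 kcal/mol. The passage with C5 facing C3 was not computed.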